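How high is the barrier for `CC[C:5](C)=[N+:7]=[N-:4].C[C:3]#[C:6]c1ccccn1>>CC[C@:5]1(C)[N:7]=[N:4][C:6](c2ccccn2)=[C:3]1C`, and what does its transition state look like?

The first thought of a forecaster with only these structures to go on was that C5 should be the nucleophilic end of the diazo unit. Its ethyl and methyl groups were expected to raise the electron density there. The forecaster reasoned that N4 would be the electrophilic end.

Before following that reasoning further, let us read the drawing. As drawn, from left to right, this step is a 1,3-dipolar cycloaddition of a diazo compound to an alkyne. Partner A is `CC[C:5](C)=[N+:7]=[N-:4]`, which bears N4, C5 and N7, and partner B is `C[C:3]#[C:6]c1ccccn1`, which bears C3 and C6. C3 and C6 are the two alkyne carbons. C3 carries a methyl group, and C6 carries a pyridine ring, joined through the ring carbon next to its nitrogen. N7 stands between C5 and N4 in the diazo unit and stays bonded to both. Two bonds form, C5-C3 and N4-C6. They close a ring of five atoms: C5, N7, N4, C6 and C3. As drawn, C5-N7 drops to a single bond, and C3-C6 goes from a triple to a double bond. The ethyl and methyl groups stay on C5, which ends with four single bonds. The pyridine ring stays on C6.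

Now back to the forecast. The forecaster reasoned that the pyridine ring would withdraw electrons and leave C3 as the site for C5 to attack. The forecaster expected that attack to run ahead of the closure at N4. C5-C3 should therefore be the shorter of the two forming bonds at the transition state, and N4-C6 should be the longer. The diazo compound was thought to be quite nucleophilic, which should ease the attack. Against that, the alkyne would be only weakly activated. The forecaster argued that the quaternary centre forming at C5 would add cost. The triple bond would also have to bend its substituents, and that should add cost too. The forecaster inferred a figure for the barrier from these points. The forecaster reasoned that neither forming bond would be far advanced at the transition state. It argued that the distortion of the alkyne would move the saddle point later. It concluded that the transition state would be central.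

We can take the calculation in the same spirit, beginning with the geometry. The optimised saddle point has C5-C3 at 2.24 Å at the transition state. The forecast of 2.22 Å for C5-C3 was 0.02 Å too short, which counts as a hit. The second new link of the ring stands at N4-C6 at 2.40 Å. The forecast of 2.62 Å for N4-C6 was 0.22 Å too long. For comparison, the closed ring has C5-C3 at 1.51 Å at the product end of the path and N4-C6 at 1.44 Å.

Geometry is one measure of the saddle point, and the electrons give another; here by bond order is meant the Wiberg bond order in the IAO basis, by charge the IAO charge, at B3LYP-D3(BJ)/def2-SVP. The two new links appear as C5-C3 with a bond order of 0.30 at the transition state and N4-C6 with a bond order of 0.20. Within the old framework of the partners the calculation finds C5-N7 with a bond order of 1.26, C3-C6 with a bond order of 2.45 and N7-N4 with a bond order of 2.30. Charge has moved between the molecules as well: partner A has given up 0.16 e of charge at the transition state, and partner B has taken up 0.16 e of charge at the transition state. Set against the whole path, C5-C3 has made 31% of its change in bond order at the transition state, and N4-C6 has made 18% of its change in bond order. The two forming bonds have made 25% of their change in bond order on average, alongside a synchronicity of 0.75 at the transition state. The blind forecast that the transition state would be central does not hold: the saddle point is early. Along the path the bonds change in one stage, and along the path C5-C3 changes before N4-C6.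

That brings us to your first question, the energies. Turning to them, what follows is electronic energy with zero-point energy at ωB97M-V/def2-TZVP on geometries from B3LYP-D3(BJ)/def2-SVP in the gas phase, with each barrier counted from the separated molecules, wherever nothing else is named. The whole step, from the two molecules to the ring, comes to a -59.2 kcal/mol reaction energy in electronic energy with zero-point energy between the separate, relaxed molecules of the two sides at ωB97M-V/def2-TZVP//B3LYP-D3(BJ)/def2-SVP in the gas phase. The climb to the saddle point can be divided between the partners: the 14.4 kcal/mol of electronic energy to distort partner A, the 11.4 kcal/mol of electronic energy to distort partner B and the electronic interaction energy of -16.4 kcal/mol between them add up to the barrier of 9.4 kcal/mol in electronic energy above the separated molecules at B3LYP-D3(BJ)/def2-SVP in the gas phase.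

The medium is worth a look next. At B3LYP-D3(BJ)/def2-SVP, in electronic energy, the SMD (solvation model based on density) continuum model of acetonitrile in place of the gas phase moves the barrier, counted from the separated molecules, by 0.9 kcal/mol: the two values count as about the same. At B3LYP-D3(BJ)/def2-SVP, in electronic energy, the SMD (solvation model based on density) continuum model of toluene in place of the gas phase raises the barrier, counted from the separated molecules, by 1.6 kcal/mol.

Finally, the height itself. Across methods, the barrier in electronic energy with zero-point energy above the separated molecules in the gas phase, always with the saddle point and the minima on both sides as optimised at B3LYP-D3(BJ)/def2-SVP, comes to 10.3 kcal/mol at B3LYP-D3(BJ)/def2-SVP, 12.4 kcal/mol at B3LYP-D3(BJ)/def2-TZVP, 13.1 kcal/mol at M06-2X/6-311+G(d,p), 15.6 kcal/mol at M06-2X/def2-TZVP and 13.5 kcal/mol at ωB97M-V/def2-TZVP. The blind forecast of 22.0 kcal/mol for the barrier in electronic energy with zero-point energy above the separated molecules at ωB97M-V/def2-TZVP//B3LYP-D3(BJ)/def2-SVP in the gas phase was 8.5 kcal/mol too high.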